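`CC(=O)c1ccc([C@@H:3]2[CH:8]=[CH:2][CH2:9][S:7]2(=O)=O)cc1`

Let us start with the ring on the board. C3 carries a hydrogen and a benzene ring, and that benzene ring has an acetyl group at the position opposite C3. C3 is also bonded to C8 and to S7. S7 bears two oxygens and is bonded to C9, a methylene carbon. C8 and C2 are the two alkene carbons, and C2 is bonded to C9, which closes a ring of five atoms.

Written out, the step is `CC(=O)c1ccc([C@@H:3]2[CH:8]=[CH:2][CH2:9][S:7]2(=O)=O)cc1>>CC(=O)c1ccc(/[CH:3]=[CH:8]/[CH:2]=[CH2:9])cc1.O=[S:7]=O`. As drawn, from left to right, this step is a cheletropic loss of sulfur dioxide from a 3-sulfolene to a diene. Reading across the arrow, we see C3-S7 and C9-S7 break. C3-C8 rises to a double bond, C2-C9 rises to a double bond, and C8-C2 drops to a single bond.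

We have the saddle point and the minima on both sides as optimised at B3LYP-D3(BJ)/def2-SVP, and every other level here is a single point on those structures. How high is the barrier at each level? And how far does the number differ from one level to the next?

We fix the convention now: unless something else is named, an energy here is an electronic energy at B3LYP-D3(BJ)/def2-SVP in the gas phase, and a barrier is counted from the reactant at its lowest located minimum. At the geometry's own level, we write down a barrier of 15.7 kcal/mol in electronic energy above the reactant at its lowest located minimum at B3LYP-D3(BJ)/def2-SVP in the gas phase. Beside it goes a barrier of 14.2 kcal/mol in electronic energy above the reactant at its lowest located minimum at B3LYP/def2-SVP//B3LYP-D3(BJ)/def2-SVP in the gas phase. The next line carries a barrier of 22.8 kcal/mol in electronic energy above the reactant at its lowest located minimum at PBE0-D3(BJ)/def2-SVP//B3LYP-D3(BJ)/def2-SVP in the gas phase. The last line carries a barrier of 25.7 kcal/mol in electronic energy above the reactant at its lowest located minimum at M06-2X/6-31G(d)//B3LYP-D3(BJ)/def2-SVP in the gas phase.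

What about the energy of the whole step, with the diene and sulfur dioxide apart? We begin with a 3.0 kcal/mol reaction energy in electronic energy between the separate, relaxed molecules of the two sides at B3LYP-D3(BJ)/def2-SVP in the gas phase. Next to that stands a -6.5 kcal/mol reaction energy in electronic energy between the separate, relaxed molecules of the two sides at B3LYP/def2-SVP//B3LYP-D3(BJ)/def2-SVP in the gas phase. Then we add a 14.1 kcal/mol reaction energy in electronic energy between the separate, relaxed molecules of the two sides at PBE0-D3(BJ)/def2-SVP//B3LYP-D3(BJ)/def2-SVP in the gas phase. The list closes with an 11.1 kcal/mol reaction energy in electronic energy between the separate, relaxed molecules of the two sides at M06-2X/6-31G(d)//B3LYP-D3(BJ)/def2-SVP in the gas phase.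

Now we set each barrier against the geometry's own level, in the same order. At B3LYP-D3(BJ)/def2-SVP, in electronic energy, the D3(BJ) dispersion term raises the barrier, counted from the reactant at its lowest located minimum, by 1.5 kcal/mol. We move on to the next name on the list: in electronic energy in the gas phase, the change from B3LYP-D3(BJ)/def2-SVP to PBE0-D3(BJ)/def2-SVP//B3LYP-D3(BJ)/def2-SVP raises the barrier, counted from the reactant at its lowest located minimum, by 7.0 kcal/mol. For the final name on the list, which also brings its own basis set, in electronic energy in the gas phase, the change from B3LYP-D3(BJ)/def2-SVP to M06-2X/6-31G(d)//B3LYP-D3(BJ)/def2-SVP raises the barrier, counted from the reactant at its lowest located minimum, by 10.0 kcal/mol.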